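`CC(C)(C)[CH:3]=[N+:9]=[N-:2].FC(F)[C:6]#[CH:7]>>CC(C)(C)[C@H:3]1[N:9]=[N:2][C:6](C(F)F)=[CH:7]1`

`c1ccc([CH:3]=[N+:9]=[N-:2])cc1.FC(F)[C:6]#[CH:7]>>FC(F)[C:6]1=[CH:7][C@@H:3](c2ccccc2)[N:9]=[N:2]1`

Read from left to right, both reactions drawn here are of one class: each is a 1,3-dipolar cycloaddition of a diazo compound to an alkyne.

The tert-butyl member and the phenyl member differ in one group: the substituent on C3 of the diazo compound, a tert-butyl group in the tert-butyl member and a phenyl ring in the phenyl member. In each member, C3 also carries one hydrogen and is joined by a double bond to N9, the central nitrogen of the diazo unit, which bears the positive formal charge. N2, the terminal nitrogen, bears the negative one. The partner in both members is one terminal alkyne, with a difluoromethyl group on C6 and a hydrogen on C7. Two bonds form: C3-C7 and N2-C6. C3-N9 drops to a single bond, and C7-C6 drops to a double bond; no pair of bonded atoms comes apart. The changed group therefore sits directly on C3, a reacting atom that receives one of the new bonds. Each product is a five-membered ring closed through C3, N9, N2, C6 and C7, with a double bond between N9 and N2. C3 is the saturated ring atom and keeps its hydrogen and its tert-butyl or phenyl group, while C6 keeps the difluoromethyl group.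

A barrier means, for both members, the height above the separated molecules; the barriers are given in electronic energy, all of them at B3LYP-D3(BJ)/def2-SVP; which barrier is the lower is said only for gaps over 1.0 kcal/mol; no structure is optimised anew in the solvent model: the geometries are the gas-phase ones. The tert-butyl member comes to a barrier of 6.3 kcal/mol in the gas phase, the phenyl member to one of 9.5 kcal/mol; between the two lies a gap of 3.2 kcal/mol, the tert-butyl member being the lower. For the tert-butyl member the barrier in a conductor-like polarizable continuum model of toluene is 6.6 kcal/mol, for the phenyl member it is 10.0 kcal/mol; the tert-butyl member's is the lower by 3.4 kcal/mol. Going from the gas phase to the conductor-like model of toluene, the barrier of the tert-butyl member moves by +0.3 kcal/mol, that of the phenyl member by +0.5 kcal/mol; taken as the phenyl member's barrier less the tert-butyl member's, the gap is +3.2 kcal/mol in the gas phase and +3.4 kcal/mol in the conductor-like model of toluene, a move of 0.2 kcal/mol. Over 326 counted pairs, made of 312 reactions of this class, a single barrier moves by a median of 0.9 kcal/mol, the gap of a pair by a median of 0.3 kcal/mol, signs left aside; eight of ten gaps stay within 0.7 kcal/mol; of the 225 pairs whose gap is called in the gas phase, the order in the conductor-like model of toluene is the same in 211, the reverse in none and too close to call in 14; this pair is one of those counted. When a further pair of the class is taken up, carry the gap over from the gas phase to the conductor-like model of toluene unchanged and allow 0.7 kcal/mol, which covers eight cases of ten; against a gap's 0.3 kcal/mol, a barrier's own median move is 0.9 kcal/mol: twice as much or more; these numbers leave aside how near the continuum model comes to the truth. This pair's own move of the gap, 0.2 kcal/mol, lies within the 0.7 kcal/mol that covers eight cases of ten; the tert-butyl member has the lower barrier in the gas phase and in the conductor-like model of toluene alike: the order holds.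

How often such an estimate holds was counted on some computed cases of the class; for further cases it may hold less often.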